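The step is drawn with three partners on the left: `[OH:8][C@H]1C(C)([C@@H](CC1)[C@@H]1Cc2ccc(cc2CC1)O)C.Cn1c[n+:3]([C:4](C)=O)cc1.[C:9](=O)([O-:2])C>>c1(O)cc2CC[C@H]([C@@H]3CC[C@@H]([O:8][C:4](C)=O)C3(C)C)Cc2cc1.[C:9](=O)([OH:2])C.c1c[n:3]cn1C`. The substrate carries its reacting hydroxyl group, O8-H8, on a five-membered ring, on the carbon next to the ring carbon with two methyl groups. A second hydroxyl group sits on the benzene ring and bears no label. The acetyl methylimidazolium is a positively charged ring with its acetyl carbon C4 bonded to the ring nitrogen N3. The acetate holds its negative charge on O2, which is bonded to C9. On the right, O8 is bonded to C4 in an acetate ester, O2 bears the former H8 in acetic acid, and N3 belongs to neutral methylimidazole. So O8-C4 and H8-O2 form, while C4-N3 and O8-H8 break. The drawing shows an acyl transfer from an acyl imidazolium ion to an alcohol, with a carboxylate taking the proton.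

The forecaster was given the drawings, the changing bonds, the method and what was asked, but no number. The forecaster expected acetate and the cation to sit as a tight ion pair in the gas phase, with the alcohol held near C4. It reasoned that this stabilised pair would make the barrier larger than the reactive acylating agent alone would suggest. The forecaster thought the acylating agent very open to attack and the leaving imidazole excellent. The two methyl groups should hamper the approach of O8, and the ion pair should have to give up part of its attraction. The forecaster concluded with a single figure for the barrier from these opposing factors.

For the proton, the forecaster reasoned that the alcohol would be a poor nucleophile until largely deprotonated. It expected H8 to be in flight at the transition state. Acetate was thought to be a strong base in the gas phase. The forecaster pictured H8 near the middle of the line between the two oxygens and slightly closer to O2.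

The source of both geometries and energies is OrbMol v2 (a neural network potential). The potential imitates ωB97M-V/def2-TZVPD. The electronic energies were corrected by a small network taught on like steps at the potential's target DFT level. Barriers are counted from the minimum at the start of the path, in gas-phase electronic energy; in that minimum the molecules form a single complex.

Now the height of the step. The calculation comes to an 18.8 kcal/mol barrier. The blind guess of 13.0 kcal/mol for the barrier lies 5.8 kcal/mol under the calculated value. For the step as a whole, the optimised structures show a reaction energy of -9.7 kcal/mol from start to end of the path, the products lying together as one complex. Only one starting conformer and arrangement of the partners was followed.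

At C4, the leaving nitrogen appears with C4-N3 measuring 1.45 Å at the path's reactant end, and the transition state has C4-N3 of length 1.54 Å in the transition state. The incoming oxygen appears with O8-C4 of length 1.80 Å at the transition state, and the product has O8-C4 measuring 1.37 Å at the product end.

GFN2-xTB provided the bond orders, of Wiberg's kind. Around C4, the transition state shows O8-C4 with a bond order of 0.45 at the saddle point and C4-N3 with a bond order of 0.78. In the acetate part, the same structure has C9-O2 with a bond order of 1.33. For H8, it has O8-H8 with a bond order of 0.45 and H8-O2 with a bond order of 0.38.

The distances around H8 remain. The reactant has an O8-H8 distance of 0.97 Å at the reactant end, and the transition state has O8-H8 at 1.17 Å at the saddle point. The guess of 1.27 Å for O8-H8 is 0.10 Å longer than the calculated value. On the acetate side, the product has H8-O2 of length 0.98 Å at the product end, and the transition state has H8-O2 at 1.24 Å at the saddle. The guess of 1.16 Å for H8-O2 is 0.08 Å shorter than the calculated value. The electronic energies contain no zero-point energy, while a hydrogen moves in this step. Not drawn is a hydrogen bond at all three points, from a hydroxyl hydrogen that stays on its atom to an oxygen (one bond from C9). At the end of this path the imidazole has left the carbon; a shallow tetrahedral adduct on the way is not ruled out at the reference level.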